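The groups on and next to the reacting atoms can be read off the reaction as drawn: `[BH3-:6][NH3+:9].C[C:4](c1cccc(C(F)(F)F)c1)=[O:7]>>[BH2:6][NH2:9].C[C@@H:4](c1cccc(C(F)(F)F)c1)[OH:7]`. As drawn, from left to right, this step is a transfer of two hydrogens from an amine borane to a carbonyl group. The amine borane `[BH3-:6][NH3+:9]` consists of boron B6 and nitrogen N9, joined by a single bond. B6 carries three hydrogens, among them the named H6, and a formal negative charge. N9 also carries three hydrogens, among them the named H9, and a formal positive charge. No carbon group sits on either atom. In the ketone `C[C:4](=[O:7])c1cccc(C(F)(F)F)c1`, the carbonyl carbon C4 is double-bonded to O7 and bears two further groups: a methyl group and an aromatic six-membered ring. The ring is attached to C4 through one ring carbon and carries a trifluoromethyl group in the meta position to that carbon, with one ring carbon between the two substituted positions. The trifluoromethyl group therefore stands on the ring and on no reacting atom. O7 is bonded to C4 alone and carries no hydrogen as drawn.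

Two bonds form and two break. H6 moves from boron to carbon: B6-H6 breaks and H6-C4 forms. H9 moves from nitrogen to oxygen: H9-N9 breaks and H9-O7 forms. The hydrogen from boron thus arrives at the carbon end of the carbonyl group, and the hydrogen from nitrogen at its oxygen end. C4-O7 drops to a single bond, and O7 becomes the oxygen of a hydroxyl group. C4 then bears four different groups: the methyl group, the substituted ring, the former H6 and the hydroxyl group. The alcohol `C[C@H:4]([OH:7])c1cccc(C(F)(F)F)c1` is drawn with one defined configuration at this centre. In the other product, `[BH2:6][NH2:9]`, B6 and N9 stay joined, each now with two hydrogens and with no formal charge. The unnamed hydrogens on B6 and N9 stay in place, as do the methyl group and the ring on C4.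

At B3LYP-D3(BJ)/def2-SVP in the gas phase: electronic energies, counted from the complex of the two partners; a bond's progress is the share made of its change in Wiberg bond order between the path's two ends. The step has a barrier of 15.0 kcal/mol and a reaction energy of -10.6 kcal/mol. At the saddle point H9-O7 measures 1.32 Å (bond order 0.32), H6-C4 measures 1.40 Å (bond order 0.41), H9-N9 measures 1.17 Å (bond order 0.57) and B6-H6 measures 1.36 Å (bond order 0.52). On the mean the four forming and breaking bonds have come 39% of their way at the saddle point; the 97 steps of its class computed alike show a median of 38%, eight of ten between 35% and 41%: this step lies inside that span. Up to a reaction energy of -15.3 kcal/mol, their median, these steps make up the more downhill half, with saddle points at a median of 38%; the other half at 39%: in this class the two halves do not part clearly; this step is of the less downhill half. Taken class by class, 87 classes computed alike: the classes' saddle points lie at a median of 27% in the third with the most downhill median reaction energies (-107.9 kcal/mol to -31.5 kcal/mol), 39% in the middle third, 51% in the third at the uphill end (-9.5 kcal/mol to +39.7 kcal/mol); this step's class, at -15.3 kcal/mol, belongs to the middle third; for related steps textbooks know this direction, the more downhill the earlier the saddle point, as the Hammond postulate.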